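The problem as set concerns `C=[C:5]1O[C:3]1=O.N=[C:8]=[NH:1]>>[H]/N=[C:8]1/[NH:1][C:3](=O)O[C:5]1=C`, in which the two reactants `C=C1OC1=O` and `N=C=N` combine to the single product `[H]/N=C1/NC(=O)OC1=C`. What are the barrier and the reaction energy of this step? The answer is wanted in the following convention. The saddle point and the energies are the RGD1 data set's: electronic energies at B3LYP-D3/TZVP in the gas phase, each side as the set optimised it, each molecule on its own. The set assigned the saddle point to this reaction with a trained classifier and reports no path followed from it at a DFT level. Bond orders (Wiberg, IAO basis) and IAO charges are ours, at B3LYP-D3(BJ)/def2-SVP on the set's geometries.

The solution begins with the drawn structures. In the reactant, C3 and C5 are bonded to each other and to one oxygen atom, which makes a three-membered ring; C3 carries the carbonyl oxygen and C5 the exocyclic methylene group. In the product, N1 and C8 stand between C3 and C5, and the ring has five members. The bonds N1-C3 and C8-C5 form, and C3-C5 breaks. At the saddle point the reacting atoms N1, C3, C5 and C8 make a ring of four atoms.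

How far has each bond changed at the saddle point? The forecaster reasoned that the lone pair on N1 would attack the acyl carbon C3, which it judged the most electrophilic site. It therefore expected N1-C3 to be substantially formed at the transition state. The forecaster thought that C3-C5 would be clearly stretched there in response to the attack.

The optimised saddle point has an N1-C3 distance of 1.52 Å at the transition state and a C3-C5 distance of 1.60 Å. On the new bond to nitrogen: the forecast of 1.60 Å for N1-C3 is 0.08 Å longer than the calculated value and counts as a hit. For the ring bond, the forecast of 1.85 Å for C3-C5 is 0.25 Å longer than the calculated value. In terms of bond order, N1-C3 has made 71% of its change in bond order, and C3-C5 has made 34% of its change in bond order. The remaining contact appears as a C8-C5 distance of 2.29 Å.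

How high is the barrier? The forecaster argued that a moderate nucleophile, charge separation without a medium and the bending of the carbodiimide should add to the cost. It expected ring opening and a very stable product to reduce it.

The calculation gives a barrier above the separate reactants that comes to 39.5 kcal/mol. The blind forecast of 30.0 kcal/mol for the barrier lies 9.5 kcal/mol under the calculated value. The comparison of the two sides yields a -67.7 kcal/mol reaction energy. For the back reaction there is a reverse barrier above the product that comes to 107.2 kcal/mol.

In short: a barrier of 39.5 kcal/mol above the separate reactants at B3LYP-D3/TZVP; a reaction energy of -67.7 kcal/mol at B3LYP-D3/TZVP.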